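`N#CC[C:1]#[N+:3][S-:5].C/[N:2]=[CH:4]/CC(F)(F)F>>C[N:2]1[C:1](CC#N)=[N:3][S:5][C@H:4]1CC(F)(F)F`

`N#CC[C:1]#[N+:3][S-:5].C/[N:2]=[CH:4]/CC(F)F>>C[N:2]1[C:1](CC#N)=[N:3][S:5][C@H:4]1CC(F)F`

Taken from left to right as drawn, the one reaction is a 1,3-dipolar cycloaddition of a nitrile sulfide to an imine and so is the other.

Both reactions start from one and the same nitrile sulfide, `N#CC[C:1]#[N+:3][S-:5]`, whose chain of C1, N3 and S5 carries a cyanomethyl group on C1. The left-hand side of the trifluoromethyl member pairs this molecule with the imine `C/[N:2]=[CH:4]/CC(F)(F)F`, and that of the difluoromethyl member pairs it with the imine `C/[N:2]=[CH:4]/CC(F)F`; in each imine, N2 bears a methyl group and is double-bonded to C4. The right-hand side of each reaction is a single molecule with a five-membered ring: `C[N:2]1[C:1](CC#N)=[N:3][S:5][C@H:4]1CC(F)(F)F` for the trifluoromethyl member and `C[N:2]1[C:1](CC#N)=[N:3][S:5][C@H:4]1CC(F)F` for the difluoromethyl member. The ring runs through N2, C1, N3, S5 and C4. Two bonds form in both reactions, C1-N2 and S5-C4, and no bond breaks. N2-C4 drops to a single bond, and C1-N3, drawn triple on the left-hand side, is drawn double on the right-hand side. The formal charges on N3 and S5 are gone on the right-hand side. The one group that is changed is the trifluoromethyl group, which is a difluoromethyl group in the other member. On each side it is joined to a methylene carbon, and that carbon is joined to C4, so the group is separated from C4 by one carbon atom.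

The level B3LYP-D3(BJ)/def2-SVP and the gas phase are common to the four reaction energies; both reaction energies are defined alike: the difference between the separate, relaxed molecules of the two sides, with the left-hand side subtracted; the four numbers rest on the structures optimised at B3LYP-D3(BJ)/def2-SVP, on which the harmonic frequencies are computed at the same level; a difference of 1.0 kcal/mol or less is too close to call; above that, the lower reaction energy is the more negative or less positive one; the conditions behind a free energy are an ideal gas at 1 atm for each molecule, and 298.15 K; two molecules end as one in both reactions: translation and rotation are given up for vibration, a loss of entropy that the free energy counts and the electronic energy does not.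

In electronic energy the trifluoromethyl member shows a reaction energy of -48.0 kcal/mol, the difluoromethyl member one of -50.9 kcal/mol; the difference comes to 2.9 kcal/mol, and the lower value belongs to the difluoromethyl member.

The reaction energies in free energy are -30.0 kcal/mol (the trifluoromethyl member) and -31.6 kcal/mol (the difluoromethyl member); the difference comes to 1.6 kcal/mol, and the lower value belongs to the difluoromethyl member.

On paper, the difluoromethyl member's reaction forwards and the trifluoromethyl member's backwards add up to an exchange, whose energy is the difluoromethyl member's reaction energy less the trifluoromethyl member's.

On going from electronic energy to free energy the reaction energy of the trifluoromethyl member shifts by +18.0 kcal/mol, the one of the difluoromethyl member by +19.3 kcal/mol; the difference reads -2.9 kcal/mol in electronic energy and -1.6 kcal/mol in free energy and so changes by 1.3 kcal/mol.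

In this class, where 67 pairs of 56 reactions are counted, one reaction energy shifts by 17.4 kcal/mol and a pair's difference by 0.6 kcal/mol (median sizes); in eight pairs out of ten the difference changes by 2.0 kcal/mol at most; 51 pairs can be ranked in electronic energy, and in free energy the ranking is unchanged in 47, reversed in none and lost, as too close, in 4; this pair was itself counted.

In the case of one more pair from this class, no correction is applied: the difference in electronic energy is taken over in free energy, and eight times out of ten that misses by 2.0 kcal/mol or less; of the 51 ranked pairs the ranking survives in 47; one reaction energy alone shifts by 17.4 kcal/mol in the median, at least double the 0.6 kcal/mol of a difference; the counts compare one setting with the other and give no verdict on the harmonic treatment.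

This pair: a change of 1.3 kcal/mol in the difference, within the 2.0 kcal/mol that covers eight pairs in ten; and the difluoromethyl member keeps the lower reaction energy from electronic energy to free energy.

How often such an estimate holds was counted on some computed cases of the class; for further cases it may hold less often.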